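Look at the groups around the reacting atoms in this step: `C/[CH:3]=[C:6](/O)[NH:8][C:4](N)=O>>[H]/[N:8]=[C:6](\O)[CH:3](C)[C:4](N)=O`. What is called its class here: steps of two public data sets, computed anew, whose bonds form, break and change in order between the same elements and in the same pattern as this one's.

What do you find on C3? One hydrogen and a methyl group, and a double bond to C6. What sits on C6? A hydroxy group, and N8 as its third neighbour, so the reactant contains an enol whose hydroxy-bearing carbon also carries a nitrogen. N8 bears one hydrogen and stands between C6 and C4. And C4? It is a carbonyl carbon with an amino group, so N8, C4 and that amino group make up a urea unit. You can call the whole of C4, with its oxygen and amino group, a carbamoyl group, and it sits on N8 as drawn.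

Now set the two sides next to each other. Which atom has changed its partner? C4 has: N8-C4 breaks and C4-C3 forms, so the carbamoyl group passes from N8 to C3. Does any hydrogen change its atom? No: the hydrogen on C3, the hydrogen on N8 and the hydrogen of the hydroxy group all stay where they are drawn. How many atoms take part in these changes? Four: C3, C6, N8 and C4. At the saddle point these reacting atoms form a ring of four atoms.

What is new in the product? C6-C3 drops to a single bond and N8-C6 rises to a double bond, so N8 now bears its hydrogen and is bound to C6 alone. C3 now bears a primary amide group beside its methyl group and hydrogen, and C6 keeps its hydroxy group.

Electronic energies in the gas phase, barriers from the minimum at the reactant end of the path; both levels on geometries from B3LYP-D3(BJ)/def2-SVP. 61.2 kcal/mol at M06-2X/def2-TZVP, 59.1 kcal/mol at ωB97M-V/def2-TZVP: this step's barrier moves by -2.1 kcal/mol between the two. Its class, 196 steps computed alike, has a median of -1.6 kcal/mol for that change, with eight of ten from -2.2 kcal/mol to 0.0 kcal/mol: this step lies inside that span. For a next step of this class computed alike: add the class's median to the barrier at M06-2X/def2-TZVP and allow for 1.6 kcal/mol: in eight of ten or more of these steps the sum lay that near the barrier at ωB97M-V/def2-TZVP. For this step too the sum came within the allowance: 59.6 kcal/mol, 0.5 kcal/mol from its barrier at ωB97M-V/def2-TZVP; taken as it is, the barrier at M06-2X/def2-TZVP misses that at ωB97M-V/def2-TZVP by 2.1 kcal/mol; this step is itself among the 196 steps counted.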